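Nothing is taken on trust here; the drawing comes before any number. The first structure is `[H]/N=C(/OC)N(C)O`, with labels `[H]/N=[C:7](/[O:5][CH3:4])[N:2](C)[OH:6]`. At its centre stands the carbon C7. It carries three neighbours: an imine nitrogen with one hydrogen, drawn with a double bond to C7; the oxygen O5; and the nitrogen N2. O5 holds a methyl group whose carbon is C4, and H4 is one of the three hydrogens on C4. N2 holds a methyl group of its own and a hydroxyl group whose oxygen is O6. There is no ring and no formal charge in the drawing.

Labels run through the whole chain; which of several like atoms carries a label into the next step is our convention and no finding. From the first structure to the last, by the labels: C4-N2, O6-C7 and H4-O5 are there at the end and were not at the start; C4-O5, N2-C7, C4-H4 and N2-O6 were there at the start and are not at the end.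

That is a list of differences between two drawings, and a list tells nothing about height. What has to be known next? Which of these changes belongs to which step? What molecules stand at the joint? How high does each saddle point lie above the side before it?

The first step comes now, told whole. In step 1 C4-N2 forms and C4-O5 and N2-C7 break. What does that give? In the reactant the methyl carbon C4 is bonded to O5, and N2 is bonded to C7. On the product side C4 is bonded to N2, and there are two molecules: `CN(C)O` and `N=C=O`. In `C[N:2]([OH:6])[CH3:4]` N2 carries two methyl groups, one of them with C4, and the hydroxyl group with O6. In `N=[C:7]=[O:5]` C7 keeps its imine nitrogen and O5, each drawn with a double bond. Between the two drawings C7-O5 rises to a double bond.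

What does the saddle point look like? The reacting atoms C4, O5, C7 and N2 form a ring of four atoms there. The optimised structure has C4-N2 at 2.15 Å and C4-O5 at 2.09 Å and N2-C7 at 1.51 Å at the saddle point of step 1. How much bonding belongs to these distances? On what the next numbers mean: bond orders are Wiberg bond orders in the IAO basis and charges are IAO charges, at B3LYP-D3(BJ)/def2-SVP on the data set's geometries. For the two bonds at the methyl carbon the calculation finds a bond order of 0.40 for C4-N2 at the saddle point of step 1 and a bond order of 0.41 for C4-O5. For the other two sides of the ring it has a bond order of 0.84 for N2-C7 and a bond order of 1.31 for C7-O5.

And how high is this picture? An energy needs its convention stated beforehand. A barrier counts from the side before its step, each molecule optimised on its own; all energies are electronic energies, without zero-point or thermal corrections, at B3LYP-D3/TZVP in the gas phase. Bond orders and charges are ours, at B3LYP-D3(BJ)/def2-SVP on the RGD1 data set's geometries; the energies, at B3LYP-D3/TZVP, are the set's own; it tied each saddle point to its reaction by a trained classifier and reports no path followed from any of them at a DFT level. The climb comes out as a barrier of 60.4 kcal/mol for step 1. How do the two sides compare? The computed answer is a reaction energy of -8.5 kcal/mol for step 1. The way back has a reverse barrier of 68.9 kcal/mol for step 1.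

Now the second step, which has those two molecules as its reactants. By the labels, N2, O6, C4 and H4 belong to `C[N:2]([OH:6])[CH3:4]`, and C7 and O5 to `N=[C:7]=[O:5]`. In step 2 O6-C7 and H4-O5 form and C4-H4 and N2-O6 break. What molecules does that give? The product side is `C=NC` and `N=C(O)O`. In `C[N:2]=[CH2:4]` N2 has one methyl group and a methylene group with C4, and the hydroxyl group is absent. Between the drawings C4-N2 rises to a double bond. In `N=[C:7]([OH:6])[OH:5]` C7 carries its imine nitrogen and two hydroxyl groups: one with O6, and one made of O5 and H4. Between the drawings C7-O5 drops to a single bond.

The reacting atoms C4, H4, O5, C7, O6 and N2 form a ring of six atoms at the saddle point. Where do the four changing bonds stand in that picture? The optimised geometry shows O6-C7 at 1.63 Å and H4-O5 at 1.53 Å and C4-H4 at 1.18 Å and N2-O6 at 2.00 Å at the saddle point of step 2. The two forming bonds have a bond order of 0.61 for O6-C7 and a bond order of 0.20 for H4-O5. The two breaking bonds have a bond order of 0.66 for C4-H4 and a bond order of 0.43 for N2-O6. The two bonds that change only their order have a bond order of 1.46 for C7-O5 and a bond order of 1.25 for C4-N2. How high is this saddle point above its own reactants? The calculation puts there a barrier of 50.7 kcal/mol for step 2. Beside it stands a reaction energy of -7.8 kcal/mol for step 2. For the way back there is a reverse barrier of 58.5 kcal/mol for step 2.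

The last side is reached, and the two steps can be set on one scale. Each step is an entry of its own in the data set; we have joined them: one entry's product side is the next entry's reactant side, and its energies in the two entries agree within 0.05 kcal/mol. Whether a molecule would take this road, the numbers do not say. Where does the second saddle point stand on that scale? Step 2's barrier, 50.7 kcal/mol, is counted from the products of step 1, which lie 8.5 kcal/mol below the starting molecule: so the saddle point of step 2 lies 42.2 kcal/mol above the starting molecule. Then the last side: the end of this chain lies 16.3 kcal/mol below the starting molecule. Then the steps against each other: judged by electronic energy, step 1 is the slowest step of this chain: its barrier, 60.4 kcal/mol, is the largest, and it is also the largest rise to any later saddle point. And the top: the highest point of this chain is the saddle point of step 1, 60.4 kcal/mol above the starting molecule.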